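`C[CH:7]=[O:6].C[CH:8](C)[CH2:2][NH2:4]`

A ring of six reacting atoms at the saddle point, C7, O6, H4, N4, C2 and C8, holds every bond that changes in `C[CH:7]=[O:6].C[CH:8](C)[CH2:2][NH2:4]>>[NH:4]=[CH2:2].C[CH:7]([OH:6])[CH:8](C)C`. A carbon-carbon bond forms, a hydrogen-oxygen bond forms, a carbon-carbon bond breaks, a hydrogen-nitrogen bond breaks, a carbon-nitrogen single bond becomes a double bond and a carbon-oxygen double bond becomes a single bond: this step and the other members of its class, steps that start from two molecules, taken from a public data set and computed anew, share this pattern of bonds. Membership goes by the changing bonds and by which of them share an atom, not by what else the molecules bear; the largest member has 10 non-hydrogen atoms. One reactant is acetaldehyde, `C[CH:7]=[O:6]`, whose carbonyl carbon C7 bears a methyl group and a hydrogen besides its double bond to O6. The other is isobutylamine, `C[CH:8](C)[CH2:2][NH2:4]`. In this amine, C8 bears two methyl groups and one hydrogen and is bonded to the methylene carbon C2. C2 in turn is bonded to the amine nitrogen N4, which bears two hydrogens, one of them H4. On the carbon frame, C7-C8 forms and C8-C2 breaks. On the heteroatoms, O6-H4 forms and H4-N4 breaks. C2-N4 rises to a double bond, and C7-O6 drops to a single bond. The products are methanimine, with C2 bearing two hydrogens and N4 one, and a secondary alcohol, in which C7 now bears a hydroxyl group, a methyl group, a hydrogen and C8, with C8 the centre of an isopropyl group. Both barriers count from the separated molecules, at B3LYP-D3(BJ)/def2-SVP, with geometries and harmonic frequencies of that level, as ideal gases at 298.15 K and 1 atm each; in this class two molecules meet at the saddle point. A Gibbs free energy of activation adds to the electronic barrier the changes in zero-point energy, thermal enthalpy and, times minus the temperature, entropy. This step has an electronic barrier of 67.0 kcal/mol; in free energy it stands at 77.6 kcal/mol: a correction of +10.6 kcal/mol. Two molecules become one unit at the saddle point, so free motion turns into vibration: the entropy term alone comes to +12.6 kcal/mol. Four in five of 92 counted steps of the class show a correction from +9.6 kcal/mol to +12.6 kcal/mol, median +11.3 kcal/mol; this step's correction lies inside that range. Adding 11.3 kcal/mol to the electronic barrier of each of these steps gave the one in free energy to within 1.7 kcal/mol in at least four cases in five: the margin to keep. On this step the rule predicts 78.3 kcal/mol, the calculation finds 77.6 kcal/mol, 0.7 kcal/mol away, inside the margin. For steps of this kind the more reliable ωB97M-V/def2-TZVP puts the electronic barrier about 10 kcal/mol higher than B3LYP-D3(BJ)/def2-SVP does, which would make it about 77 kcal/mol for this step.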